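What two ring closures are open to `C=[N+]([O-])C1CC1` and `C#CCCCC`, and what barrier does each of them have?

In `C1CC1[N+:1](=[CH2:9])[O-:6]` the nitrone carbon C9 carries two hydrogens and is double-bonded to N1. N1 is formally positive and bears the cyclopropyl group, and O6 is formally negative and bonded to N1. In `CCCC[C:8]#[CH:7]` the triple bond joins C8, which carries the butyl chain, to C7, which carries one hydrogen. The reacting atoms are therefore C9 and O6 at the two ends of the nitrone unit, with N1 between them, and C7 and C8 of the alkyne.

Two bonds form on each path, and the paths differ in how the ends are paired. On the path with the substituted carbon at oxygen, `C1CC1[N+:1](=[CH2:9])[O-:6].CCCC[C:8]#[CH:7]>>CCCC[C:8]1=[CH:7][CH2:9][N:1](C2CC2)[O:6]1`, C9-C7 and O6-C8 form. On the path with the substituted carbon at carbon, `C1CC1[N+:1](=[CH2:9])[O-:6].CCCC[C:8]#[CH:7]>>CCCC[C:8]1=[CH:7][O:6][N:1](C2CC2)[CH2:9]1`, C9-C8 and O6-C7 form. Each drawn product is a five-membered ring that contains N1, with the cyclopropyl group still on nitrogen and a double bond between C7 and C8. In each, C9-N1 drops to a single bond. The two rings differ in the neighbour of the butyl-bearing carbon: O6 in one, C9 in the other.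

From the structures alone, one would expect a choice between these pairings to rest on small differences. The forecaster reasoned that a plain alkyl alkyne would have only mild orbital polarization. It reasoned that the oxygen would be the more nucleophilic end of the nitrone and that the alkyl group would help C8 carry positive character. Oxygen should then seek C8, and C7 should accept the carbon-carbon bond. The forecaster thought that a carbon-carbon bond at the hydrogen-bearing C7 would keep the butyl chain away from C9 and its hydrogens. It reasoned that the longer oxygen-carbon bond would tolerate the butyl chain on C8 more easily. The forecaster expected that the path with the substituted carbon at oxygen would have the lower barrier. The forecaster judged that the lack of any strong withdrawing or donating group on the alkyne would keep the gap between the two barriers limited.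

The level is ωB97M-V/def2-TZVP//B3LYP-D3(BJ)/def2-SVP in the gas phase, the energies are given in electronic energy and a barrier is counted from the separated molecules, unless something else is named. Concerning the order of the two barriers, the blind forecast that the substituted carbon at oxygen path would have the lower barrier holds: the barrier in electronic energy above the separated molecules at ωB97M-V/def2-TZVP//B3LYP-D3(BJ)/def2-SVP in the gas phase on the substituted carbon at carbon path, 16.0 kcal/mol, is higher than that on the substituted carbon at oxygen path, 13.5 kcal/mol. The blind forecast of 2.0 kcal/mol for the gap by which the substituted carbon at oxygen path would lie below the other, both barriers taken in electronic energy above the separated molecules at ωB97M-V/def2-TZVP//B3LYP-D3(BJ)/def2-SVP in the gas phase, came out 0.5 kcal/mol too small, which counts as a hit.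

The structures of the two saddle points come next. Both hold the reacting atoms in a ring of five atoms. Bond orders are Wiberg bond orders in the IAO basis, at B3LYP-D3(BJ)/def2-SVP.

Following the closure through C9-C7, the optimised structure has 2.13 Å for C9-C7 and 2.20 Å for O6-C8 at the transition state of the substituted carbon at oxygen path. In terms of bond order, C9-C7 stands at 37% of its change in bond order, and O6-C8 stands at 26% of its change in bond order.

The rival closure through C9-C8 passes through a saddle point with 2.14 Å for C9-C8 and 2.13 Å for O6-C7 at the transition state of the substituted carbon at carbon path. Its bond orders complete the comparison: C9-C8 stands at 37% of its change in bond order, and O6-C7 stands at 29% of its change in bond order. The transition state is early in both paths.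

Now the two barriers can be set side by side. In the calculation, the barrier in electronic energy above the separated molecules at ωB97M-V/def2-TZVP//B3LYP-D3(BJ)/def2-SVP in the gas phase of the substituted carbon at oxygen path lies 2.5 kcal/mol below that of the substituted carbon at carbon path. The substituted carbon at oxygen path is favoured over the substituted carbon at carbon path, of the paths computed.

Beyond the saddle points lie the two rings, `CCCCC1=CCN(C2CC2)O1` and `CCCCC1=CON(C2CC2)C1`. As for the overall step, the reaction energy in electronic energy between the separate, relaxed molecules of the two sides at ωB97M-V/def2-TZVP//B3LYP-D3(BJ)/def2-SVP in the gas phase on the substituted carbon at carbon path, -48.8 kcal/mol, is higher than that on the substituted carbon at oxygen path, -53.0 kcal/mol.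

The comparison of barriers can be repeated with the method that produced the geometries. The barrier in electronic energy above the separated molecules at B3LYP-D3(BJ)/def2-SVP in the gas phase on the substituted carbon at carbon path, 11.1 kcal/mol, is higher than that on the substituted carbon at oxygen path, 8.7 kcal/mol.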